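Bonds to account for, reading from `COC(=O)c1ccc([C@H:1]2[CH:6]=[CH:7][CH2:8][O:4][S@:5]2=O)cc1>>COC(=O)c1ccc(/[CH:1]=[CH:6]/[CH:7]=[CH2:8])cc1.O=[S:5]=[O:4]`: C1-S5 and C8-O4 are the two that break, and the other four changes are changes of bond order between atoms already joined.

The step drawn here, read from left to right, is a retro-hetero-Diels-Alder loss of sulfur dioxide from a sultine to a diene.

Reactant: a six-membered ring, going round as C1, C6, C7, C8, O4, S5. C1 is a stereocentre. It carries one hydrogen and a benzene ring, and its ring neighbours are S5 and C6. That benzene ring is para-disubstituted, with the methyl ester group opposite C1; the ester group stays untouched in this step. C6 and C7 each carry one hydrogen and share the ring's one carbon-carbon double bond. C8 is a methylene group between C7 and O4. O4 joins C8 to S5 through single bonds. S5 is the second stereocentre: its ring neighbours are C1 and O4, and it also has an exocyclic oxygen doubly bonded to it. That oxygen has no label, and its bond to sulfur stays as drawn.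

Order changes, as drawn: C1-C6 rises to a double bond, C7-C8 rises to a double bond, C6-C7 drops to a single bond, and O4-S5 rises to a double bond.

New on the right: an open chain with double bonds at C1-C6 and C7-C8. C1 now bears the benzene ring and one hydrogen, with the benzene ring drawn trans to C7, and C8 is a terminal methylene. The small product has S5 doubly bonded to O4 and to the old exocyclic oxygen. The stereocentres at C1 and S5 are gone.

On geometries from B3LYP-D3(BJ)/def2-SVP throughout: electronic energies in the gas phase, with barriers from the reactant at its lowest located minimum. Between B3LYP/def2-SVP and B3LYP-D3(BJ)/def2-SVP this step's barrier moves by +0.3 kcal/mol: from 17.9 kcal/mol to 18.2 kcal/mol. That move has a median of -0.6 kcal/mol in its class (78 steps computed alike) and runs from -2.1 kcal/mol to +0.3 kcal/mol in eight of ten: this step lies at the upper edge of that span. For a next step of this class computed alike: add the class's median to the barrier at B3LYP/def2-SVP and allow for 1.5 kcal/mol: so near the sum came to the barrier at B3LYP-D3(BJ)/def2-SVP in eight of ten or more of these steps. Held against this step: the sum, 17.3 kcal/mol, lies 0.9 kcal/mol from the barrier at B3LYP-D3(BJ)/def2-SVP, 18.2 kcal/mol: inside the allowance.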